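Read as drawn, the reaction `Clc1ccccc1[C:4](=[CH2:9])/[CH:8]=[CH:10]\[CH:1]=[CH:5]/[CH3:2]>>Clc1ccccc1/[C:4]([CH3:9])=[CH:8]/[CH:10]=[CH:1]\[CH:5]=[CH2:2]` carries an ortho-chlorophenyl group on C4 and a methyl group, C2 with its three hydrogens, on C5 at the far end of the chain. As drawn, from left to right, this step is a [1,7]-sigmatropic hydrogen shift.

The reactant is an open-chain conjugated triene whose three carbon-carbon double bonds join C9 to C4, C8 to C10 and C1 to C5. Single bonds link these pairs, C4 to C8 and C10 to C1, and a further single bond links C5 to the methyl carbon C2. The seven carbons C9, C4, C8, C10, C1, C5 and C2 thus form one unbranched chain, with C9 and C2 as its two termini. C9 is a methylene end with two hydrogens. C4 bears no hydrogen: its neighbours are C9, C8 and a carbon of the aryl ring. C8, C10, C1 and C5 each bear one hydrogen, and the two inner double bonds are both drawn cis. The chlorine stands on the ring carbon next to the one joined to C4, and the six-membered ring takes no part in the bond changes.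

The migrating hydrogen is H2, which passes from one terminus of the chain to the other: H2-C2 breaks and H2-C9 forms. In the same step, C2-C5, C1-C10 and C8-C4 each rise to a double bond, while C5-C1, C10-C8 and C4-C9 each drop to a single bond. The product is a new conjugated triene, with C2 now a methylene end and C9 now a methyl group on C4, which still bears the aryl ring.

The geometries come from B3LYP-D3(BJ)/def2-SVP; the barriers, electronic energies in the gas phase, count from the reactant at its lowest located minimum. This step's barrier is 20.7 kcal/mol at B3LYP/def2-SVP and 19.6 kcal/mol at B3LYP-D3(BJ)/def2-SVP: it moves by -1.1 kcal/mol. Among the 151 steps of its class computed alike the median move is -2.3 kcal/mol; between -5.0 kcal/mol and -0.9 kcal/mol lie eight of ten: this step lies inside that span. Add the class's median to a barrier at B3LYP/def2-SVP: in eight of ten or more of these steps the sum lay within 2.7 kcal/mol of the barrier at B3LYP-D3(BJ)/def2-SVP; on a next step of the class allow for as much. For this step the sum is 18.4 kcal/mol and the barrier at B3LYP-D3(BJ)/def2-SVP 19.6 kcal/mol: 1.2 kcal/mol apart, within the allowance.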